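The forecaster could see the structures of this step and the bonds that change, but none of the energies or lengths. The step as drawn is `c1c(ccc(c1)/C=C1\O[c:8]2c(cc[cH:7][cH:1]2)C1=S)F.F[C:5](F)F>>C1C=[CH:7][C@H:1]([C:8]2C=1C(/C(O2)=C/c1ccc(F)cc1)=S)[C:5](F)(F)F`. The change drawn is an attack of a small carbon radical at a ring carbon of a six-membered aromatic ring. C5 is the radical carbon of the trifluoromethyl radical. C1 is a ring carbon bearing hydrogen, joined to C7 and to C8, and C8 carries the ring oxygen. The new bond C1-C5 forms, and in the product C1 carries the trifluoromethyl group beside its hydrogen.

The forecaster reasoned that the radical was highly reactive and electrophilic. It expected a strong new bond to carbon. The forecaster thought the ring oxygen would help by donating electron density next to C1 and by sharing the spin at C8. It thought the thiocarbonyl group would work against this by pulling electron density out of the ring. The forecaster judged that this site should behave like a moderately activated arene. It expected the barrier to sit close to or slightly below that for addition to benzene. The forecaster also expected an early transition state. That should mean a long forming bond and little pyramidal change at C1.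

Now to the calculation. Energies are gas-phase electronic energy, counted from the isolated molecules. Both geometries and energies were obtained with a neural network potential, OrbMol v2.

The energy balance of this step comes out as a -25.6 kcal/mol reaction energy between the isolated, relaxed molecules of both sides. The addition itself faces a 4.2 kcal/mol barrier. On that height, the blind guess of 3.0 kcal/mol for the barrier came out 1.2 kcal/mol too low. A single initial conformer underlies the barrier.

A chemist looking at the ring would turn next to the two bonds around the attacked carbon. Here the ring shows a C8-C1 separation of 1.38 Å at the path's start and a C1-C7 distance of 1.39 Å at the path's start. The same two bonds show C8-C1 of length 1.40 Å at the transition state and a C1-C7 distance of 1.41 Å in the transition state. They come to a C8-C1 distance of 1.49 Å at the path's end and a C1-C7 distance of 1.51 Å at the end of the path.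

The last question is the new bond itself. It comes to a C1-C5 distance of 1.53 Å at the product end of the path. The same pair of atoms stands at a C1-C5 distance of 2.22 Å at the saddle point. The forecast of 2.35 Å for C1-C5 was 0.13 Å too long. The potential was built to copy ωB97M-V in def2-TZVPD. To agree with DFT on steps of this kind, the energy of the separated reactants was raised by four tenths of a kcal/mol.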